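`CC(C)(C)O[C:9](=[CH2:2])[CH2:4][Se@@:7](C)=[O:6]>>CC(C)(C)O[C:9]([CH2:2][O:6][Se:7]C)=[CH2:4]`

`C[Se@@:7]([CH2:4][C:9](c1ccc(F)cc1)=[CH2:2])=[O:6]>>C[Se:7][O:6][CH2:2][C:9](c1ccc(F)cc1)=[CH2:4]`

The two reactions shown share their class: either one, taken from left to right as drawn, is a [2,3]-sigmatropic rearrangement of an allylic sulfoxide or selenoxide (the Mislow-Evans type).

The single change between the two structures is the group on C9: a tert-butoxy group, attached through its oxygen, in the tert-butoxy member, and a 4-fluorophenyl ring, attached through a ring carbon, in the 4-fluorophenyl member. On the left-hand side each member is an allylic selenoxide: C2 is a terminal methylene double-bonded to C9, C9 is joined to the methylene C4, and C4 is joined to Se7, which carries a methyl group and a double bond to O6. On the right-hand side each member has the open chain C4, C9, C2, O6, Se7, with C4 as the terminal methylene. In both reactions C2-O6 is the new bond and C4-Se7 breaks. Se7-O6 drops to a single bond, C2-C9 drops to a single bond, and C9-C4 rises to a double bond. The changed group stands on C9 on both sides. C9 is an atom whose own bonds change, and it is next to C2 and C4, the carbons of the bond that forms and the bond that breaks.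

One definition serves both members: right-hand side less left-hand side, taken between the reactant and the product, each at its lowest located minimum; neither the level nor the medium changes: each number is a reaction energy at B3LYP-D3(BJ)/def2-SVP in the gas phase; neither kind of energy has structures of its own: structures and harmonic frequencies are those of B3LYP-D3(BJ)/def2-SVP; two reaction energies within 1.0 kcal/mol of each other are too close to call; otherwise the more negative one is named as the lower; free energy is meant at 298.15 K, with each molecule as an ideal gas at 1 atm.

Taken in electronic energy, the reaction energy is -16.8 kcal/mol in the tert-butoxy member's case and -18.9 kcal/mol in the 4-fluorophenyl member's; the 4-fluorophenyl member's reaction energy is the lower of the two, by 2.1 kcal/mol.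

The tert-butoxy member's reaction energy in free energy amounts to -16.3 kcal/mol, the 4-fluorophenyl member's to -17.5 kcal/mol; the two differ by 1.2 kcal/mol, with the 4-fluorophenyl member the lower.

The 4-fluorophenyl member's reaction energy less the tert-butoxy member's equals the energy of an exchange on paper, in which the 4-fluorophenyl member's reaction runs forwards and the tert-butoxy member's backwards.

The shifts from electronic energy to free energy are +0.5 kcal/mol (the tert-butoxy member) and +1.4 kcal/mol (the 4-fluorophenyl member); with its sign, the difference is -2.1 kcal/mol before and -1.2 kcal/mol after the change, 0.9 kcal/mol apart.

Within the class (66 counted pairs from 59 reactions), by size, reaction energies shift by 0.5 kcal/mol in the median and differences change by 0.5 kcal/mol; eight in ten differences change by no more than 0.9 kcal/mol; for the 39 pairs that can be ranked in electronic energy, the ranking in free energy is the same in 33, reversed in none and too close to call in 6; the pairs counted for the class include this pair.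

In the case of one more pair from this class, take the difference in free energy to be its value in electronic energy: within 0.9 kcal/mol of that value eight times out of ten; the lower member stays the lower in 33 of 39 pairs that can be ranked; here the difference is no steadier than a single reaction energy, whose median shift is 0.5 kcal/mol against 0.5 kcal/mol; the 0.9 kcal/mol reflects how the differences scatter, not how accurate the harmonic treatment is.

This pair's own difference changes by 0.9 kcal/mol between the two settings, within the rule's 0.9 kcal/mol; in electronic energy as in free energy, the lower reaction energy belongs to the 4-fluorophenyl member.

How often such an estimate holds was counted on some computed cases of the class; for further cases it may hold less often.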